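Which bonds have to be made and broken in `N#C[C:10]1=[C:1](C#N)[C@H:7]2[CH2:11][CH2:5][C@@H:3]1[CH:2]=[C:9]2C1CCC1>>N#C[c:10]1[c:1](C#N)[cH:7][c:9](C2CCC2)[cH:2][cH:3]1.[CH2:11]=[CH2:5]`?

The step drawn here, read from left to right, is a retro-Diels-Alder loss of an alkene from a bicyclooctadiene to an arene.

The two bonds that break are C7-C11 and C3-C5, and C5-C11 rises to a double bond; no bond forms between atoms that were apart in the reactant. In that reactant, C7 and C3 are the two bridgehead carbons, each bearing one hydrogen, and three two-carbon bridges join them. One bridge is the saturated pair of methylene carbons, with C11 bonded to C7 and C5 bonded to C3. Another is the C1-C10 double bond, with C1 bonded to C7 and C10 bonded to C3; C1 and C10 each bear a cyano group. The remaining bridge is the C2-C9 double bond, with C9 bonded to C7 and C2 bonded to C3; C2 bears one hydrogen, and C9 bears a cyclobutyl group, whose four-membered ring holds no reacting atom.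

The carbons C7, C1, C10, C3, C2 and C9 already make up a six-membered ring in the reactant, with two double bonds and two saturated bridgehead carbons. C11 and C5 leave this ring system as ethene, `C=C`. C7-C1, C7-C9, C10-C3 and C3-C2 gain double-bond character, and C1-C10 and C2-C9, double as drawn in the reactant, become bonds of the benzene ring of `N#C[c:10]1[cH:3][cH:2][c:9](C2CCC2)[cH:7][c:1]1C#N`. On that new ring, C1 and C10 bear the two adjacent cyano groups, C9 bears the cyclobutyl group, and C7, C2 and C3 bear one hydrogen each.

Barriers from the reactant at its lowest located minimum, in electronic energy, in the gas phase, on geometries optimised at B3LYP-D3(BJ)/def2-SVP.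

-1.3 kcal/mol: by so much this step's barrier moves from B3LYP/def2-SVP, 32.5 kcal/mol, to B3LYP-D3(BJ)/def2-SVP, 31.2 kcal/mol.

The class's own record, 112 steps computed alike: a median move of -1.1 kcal/mol, eight of ten from -1.5 kcal/mol to -0.8 kcal/mol: this step lies inside that span.

What to allow for on a next step of this class computed alike: 0.4 kcal/mol around the barrier at B3LYP/def2-SVP with the class's median added, as in eight of ten or more of these steps.

For this step the sum is 31.4 kcal/mol and the barrier at B3LYP-D3(BJ)/def2-SVP 31.2 kcal/mol: 0.2 kcal/mol apart, within the allowance; taken as it is, the barrier at B3LYP/def2-SVP misses that at B3LYP-D3(BJ)/def2-SVP by 1.3 kcal/mol; this step is itself among the 112 steps counted.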